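I start with what the four paths share. Each begins from the same two molecules, the diene `Cl[C:1]([CH:5]=[CH2:3])=[CH2:8]` and the aldehyde `Fc1cc(F)cc(C[CH:9]=[O:4])c1`. The diene carries its chlorine on C1, and its two open ends are C3 and C8. The aldehyde has C9 double-bonded to O4, and C9 hangs on a methylene group beside a difluorophenyl ring. I bridge the diene ends with C9 and O4, and a six-membered ring closes. Whichever way I join them, C1-C5 rises to a double bond. C3-C5 drops to a single bond, C1-C8 drops to a single bond, and C9-O4 drops to a single bond.

Now the fork. Two bonds form, and there are two ways to pair the ends. One pairing is `Cl[C:1]([CH:5]=[CH2:3])=[CH2:8].Fc1cc(F)cc(C[CH:9]=[O:4])c1>>Fc1cc(F)cc(C[C@@H:9]2[CH2:3][CH:5]=[C:1](Cl)[CH2:8][O:4]2)c1`. Here C3-C9 forms and C8-O4 forms, and the paths with this pairing go by the name para. The other pairing is `Cl[C:1]([CH:5]=[CH2:3])=[CH2:8].Fc1cc(F)cc(C[CH:9]=[O:4])c1>>Fc1cc(F)cc(C[C@@H:9]2[CH2:8][C:1](Cl)=[CH:5][CH2:3][O:4]2)c1`. Here C8-C9 forms and C3-O4 forms, and these paths go by the name meta. Each pairing then splits by name into endo and exo. That gives me four paths: endo para, exo meta, endo meta and exo para. In all four, the reacting atoms form a ring of six atoms at the transition state.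

I write down what is open. How far has each new bond come at each transition state? How high is each barrier? Can the four be told apart?

I fix my measure for the bonds. By bond order is meant the Wiberg bond order in the IAO basis, at B3LYP-D3(BJ)/def2-SVP. The energies need their convention too. The level is ωB97M-V/def2-TZVP//B3LYP-D3(BJ)/def2-SVP in the gas phase, the energies are given in electronic energy and a barrier is counted from the separated molecules, unless something else is named.

I take the endo para path. C3-C9 has made 47% of its change in bond order at the transition state of the endo para path, and C8-O4 has made 36% of its change in bond order. This path has a 24.5 kcal/mol barrier in electronic energy above the separated molecules at ωB97M-V/def2-TZVP//B3LYP-D3(BJ)/def2-SVP in the gas phase on the endo para path.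

On to the exo meta path. C8-C9 has made 49% of its change in bond order at the transition state of the exo meta path, and C3-O4 has made 33% of its change in bond order. This path shows a 22.9 kcal/mol barrier in electronic energy above the separated molecules at ωB97M-V/def2-TZVP//B3LYP-D3(BJ)/def2-SVP in the gas phase on the exo meta path.

Now the endo meta path. C8-C9 has made 50% of its change in bond order at the transition state of the endo meta path, and C3-O4 has made 33% of its change in bond order. I note a 23.8 kcal/mol barrier in electronic energy above the separated molecules at ωB97M-V/def2-TZVP//B3LYP-D3(BJ)/def2-SVP in the gas phase on the endo meta path.

The exo para path remains. C3-C9 has made 47% of its change in bond order at the transition state of the exo para path, and C8-O4 has made 37% of its change in bond order. It comes to a 25.7 kcal/mol barrier in electronic energy above the separated molecules at ωB97M-V/def2-TZVP//B3LYP-D3(BJ)/def2-SVP in the gas phase on the exo para path.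

I set the two meta paths side by side. The barrier in electronic energy above the separated molecules at ωB97M-V/def2-TZVP//B3LYP-D3(BJ)/def2-SVP in the gas phase of the exo meta path and that of the endo meta path lie 0.9 kcal/mol apart, which counts as about the same. On that pair, the exo meta path and the endo meta path lie too close to name a winner. I move to the two para paths. The barrier in electronic energy above the separated molecules at ωB97M-V/def2-TZVP//B3LYP-D3(BJ)/def2-SVP in the gas phase on the exo para path, 25.7 kcal/mol, is higher than that on the endo para path, 24.5 kcal/mol. Then I cross between the pairings. From the endo para path to the exo meta path the barrier in electronic energy above the separated molecules at ωB97M-V/def2-TZVP//B3LYP-D3(BJ)/def2-SVP in the gas phase goes down by 1.6 kcal/mol, from 24.5 kcal/mol to 22.9 kcal/mol. I do the same for the exo pair. From the exo para path to the exo meta path the barrier in electronic energy above the separated molecules at ωB97M-V/def2-TZVP//B3LYP-D3(BJ)/def2-SVP in the gas phase goes down by 2.8 kcal/mol, from 25.7 kcal/mol to 22.9 kcal/mol.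

What sets the transition states apart? I ask about their position on the path. The transition state is central in all four paths. How even are the two new bonds at each saddle point? In rising order of the synchronicity at the transition state: the endo meta path, 0.79, and the exo meta path, 0.81, about the same; the endo para path, 0.87, and the exo para path, 0.89, about the same. I check the meta paths bond by bond. C8-C9 is further along than C3-O4 at the transition state of the endo meta path. The exo partner gets the same check, and at the transition state of the exo meta path, C8-C9 is further along than C3-O4.

I finish with the products of the four paths. In rising order of the reaction energy in electronic energy between the separate, relaxed molecules of the two sides at ωB97M-V/def2-TZVP//B3LYP-D3(BJ)/def2-SVP in the gas phase: the endo meta path, -30.5 kcal/mol, and the exo meta path, -30.3 kcal/mol, and the endo para path, -30.0 kcal/mol, and the exo para path, -29.9 kcal/mol, about the same.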